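The question is how high the barrier of the step `COc1cccc([C:9](=[O:5])/[CH:6]=[C:7](/C)[O:8][CH:3]=O)c1>>COc1cccc(/[C:9]([O:5][CH:3]=O)=[CH:6]/[C:7](C)=[O:8])c1` is, and which number that word stands for.

The formyl carbon C3 is bonded to O8, and O8 is bonded to C7, which also bears a methyl group. C7 is doubly bonded to C6. C6 is joined to the ketone carbon C9, which holds O5 and a phenyl ring with a methoxy group. Between the two sides, O5-C3 forms and O8-C3 breaks. C7-O8 and C9-C6 each rise to a double bond, while O5-C9 and C6-C7 each drop to a single bond. As drawn, from left to right, this step is a 1,5-shift of an acyl group between the two oxygens of an enol ester of a 1,3-dicarbonyl compound.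

How high does the saddle point lie? What becomes of that number from one kind of energy to the next? What do other levels of theory give on the same geometries, and what does a continuum around the molecule do? Where does the step lead?

Unless something else is named, an energy here is an electronic energy at ωB97M-V/def2-TZVP on geometries from B3LYP-D3(BJ)/def2-SVP in the gas phase, and a barrier is counted from the reactant at its lowest located minimum. On that footing the step has a 12.3 kcal/mol barrier in electronic energy above the reactant at its lowest located minimum at ωB97M-V/def2-TZVP//B3LYP-D3(BJ)/def2-SVP in the gas phase.

Now the kinds of energy, one by one. The next kind along brings an 11.9 kcal/mol barrier in electronic energy with zero-point energy above the reactant at its lowest located minimum at ωB97M-V/def2-TZVP//B3LYP-D3(BJ)/def2-SVP in the gas phase. Then comes an 11.4 kcal/mol barrier in enthalpy above the reactant at its lowest located minimum at ωB97M-V/def2-TZVP//B3LYP-D3(BJ)/def2-SVP in the gas phase. The step next shows a 13.1 kcal/mol barrier in free energy (harmonic, 1 atm) above the reactant at its lowest located minimum at ωB97M-V/def2-TZVP//B3LYP-D3(BJ)/def2-SVP in the gas phase. A separate treatment of the low modes brings a 12.7 kcal/mol barrier in free energy (low modes after Grimme, 1 atm) above the reactant at its lowest located minimum at ωB97M-V/def2-TZVP//B3LYP-D3(BJ)/def2-SVP in the gas phase.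

The standard state fixes the pressure or concentration at which each species is counted, and for a dissolved species it is a chosen concentration. With that choice changed, the calculation places a 13.1 kcal/mol barrier in free energy (harmonic, 1 M) above the reactant at its lowest located minimum at ωB97M-V/def2-TZVP//B3LYP-D3(BJ)/def2-SVP in the gas phase on this saddle point. The low-mode treatment on the same standard state brings a 12.7 kcal/mol barrier in free energy (low modes after Grimme, 1 M) above the reactant at its lowest located minimum at ωB97M-V/def2-TZVP//B3LYP-D3(BJ)/def2-SVP in the gas phase.

Next comes the level of theory, with the geometries held fixed. On the geometries optimised at B3LYP-D3(BJ)/def2-SVP, the saddle point's and those of the minima on both sides, the barrier in electronic energy above the reactant at its lowest located minimum in the gas phase comes to 11.2 kcal/mol at B3LYP-D3(BJ)/def2-SVP, 14.0 kcal/mol at M06-2X/6-311+G(d,p), 14.1 kcal/mol at M06-2X/6-31G(d), 9.3 kcal/mol at PBE0-D3(BJ)/def2-TZVP and 12.3 kcal/mol at ωB97M-V/def2-TZVP. Each of these levels can then be set beside the level of the geometry. Set against B3LYP-D3(BJ)/def2-SVP, M06-2X/6-311+G(d,p)//B3LYP-D3(BJ)/def2-SVP raises the barrier, counted from the reactant at its lowest located minimum, by 2.9 kcal/mol, both in electronic energy in the gas phase. Likewise, set against B3LYP-D3(BJ)/def2-SVP, M06-2X/6-31G(d)//B3LYP-D3(BJ)/def2-SVP raises the barrier, counted from the reactant at its lowest located minimum, by 2.9 kcal/mol, both in electronic energy in the gas phase. In the third comparison, set against B3LYP-D3(BJ)/def2-SVP, PBE0-D3(BJ)/def2-TZVP//B3LYP-D3(BJ)/def2-SVP lowers the barrier, counted from the reactant at its lowest located minimum, by 1.8 kcal/mol, both in electronic energy in the gas phase.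

Last comes the continuum around the molecule. Going from the gas phase to a conductor-like polarizable continuum model of acetonitrile at B3LYP-D3(BJ)/def2-SVP, in electronic energy, moves the barrier, counted from the reactant at its lowest located minimum, by 0.4 kcal/mol, which counts as about the same, and going from the gas phase to the SMD (solvation model based on density) continuum model of acetonitrile at B3LYP-D3(BJ)/def2-SVP, in electronic energy, moves the barrier, counted from the reactant at its lowest located minimum, by 0.8 kcal/mol, which counts as about the same. Going from the gas phase to a conductor-like polarizable continuum model of toluene at B3LYP-D3(BJ)/def2-SVP, in electronic energy, moves the barrier, counted from the reactant at its lowest located minimum, by 0.2 kcal/mol, which counts as about the same, and going from the gas phase to the SMD (solvation model based on density) continuum model of toluene at B3LYP-D3(BJ)/def2-SVP, in electronic energy, moves the barrier, counted from the reactant at its lowest located minimum, by 0.6 kcal/mol, which counts as about the same.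

There remains the end of the path. The step has a 0.5 kcal/mol reaction energy in electronic energy between the minima at the two ends of the path at ωB97M-V/def2-TZVP//B3LYP-D3(BJ)/def2-SVP in the gas phase. It also has a 0.2 kcal/mol reaction energy in electronic energy between the minima at the two ends of the path at B3LYP-D3(BJ)/def2-SVP in the gas phase. The calculation adds a 0.8 kcal/mol reaction energy in electronic energy between the separate, relaxed molecules of the two sides at ωB97M-V/def2-TZVP//B3LYP-D3(BJ)/def2-SVP in the gas phase.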